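Which groups sit on or next to the reacting atoms of `O=[C:3]1[CH2:5][CH:2]=[C:7](F)[C@@H:9](c2ccccc2)[O:8]1>>O=[C:3]=[O:8].F/[C:7]([CH:2]=[CH2:5])=[CH:9]/c1ccccc1`? C9 carries a phenyl group and one hydrogen, its neighbour C7 carries fluorine, C3 carries the carbonyl oxygen, and C5 is a methylene carbon.

As drawn, from left to right, this step is a retro-hetero-Diels-Alder loss of carbon dioxide from a 3,6-dihydro-2-pyranone to a diene.

What is the reactant? It is a six-membered ring with one oxygen atom in it. From the carbonyl carbon C3, the ring runs through C5 to C2, then over a drawn double bond to C7, and on through C9 and O8 back to C3. C9 is a stereocentre, drawn with one defined configuration.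

What stands on the product side? One molecule is carbon dioxide, with C3 at its centre, bearing O8 and the carbonyl oxygen. The other is an open-chain fluorinated diene: a terminal methylene C5, then C2, then C7 with its fluorine, then C9 with its phenyl group. Across C7-C9, fluorine and phenyl are drawn trans.

Which bonds are gone, and which are new? Two bonds break: C5-C3 and C9-O8. O8-C3, C5-C2 and C7-C9 each rise to a double bond, and C2-C7 drops to a single bond.

One set of geometries, optimised at B3LYP-D3(BJ)/def2-SVP, serves both levels; reaction energies are differences between the separate, relaxed molecules of the two sides; all energies are electronic energies in the gas phase.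

This step's reaction energy is -2.0 kcal/mol at B3LYP-D3(BJ)/def2-SVP and -9.2 kcal/mol at B3LYP-D3(BJ)/def2-TZVP; the shift is -7.2 kcal/mol.

Among the 492 steps counted for this class, shifts run from -7.1 kcal/mol to -5.9 kcal/mol in eight cases of ten, with a median of -6.4 kcal/mol; among those counted, this step lies under that span.

On a further step of the class, take 6.4 kcal/mol off its reaction energy at B3LYP-D3(BJ)/def2-SVP to estimate the one at B3LYP-D3(BJ)/def2-TZVP, give or take 0.7 kcal/mol, that span's farthest reach from its median; it is the shift's spread that the margin measures: how near either level comes to the true value is another matter.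

Worked on this step, -2.0 kcal/mol less 6.4 kcal/mol makes -8.4 kcal/mol; the calculation at B3LYP-D3(BJ)/def2-TZVP has -9.2 kcal/mol, 0.8 kcal/mol away, outside the margin.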